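Which groups sit on the reacting atoms? The reactant is `C[C:8]#[N+:4][N-:5][C:1](C1OCCO1)=[O:6]`, and the product is `C[c:8]1[n:4][n:5][c:1](C2OCCO2)[o:6]1`.

As drawn, from left to right, this step is a ring closure of an N-acyl nitrile imine to a 1,3,4-oxadiazole.

In the reactant a methyl group stands on C8, which is triple-bonded to N4. N4 carries the formal positive charge and N5 the formal negative charge. N5 is bonded to C1, the carbonyl carbon, whose oxygen is O6. The other substituent on the carbonyl carbon is a saturated five-membered ring with two oxygen atoms, attached through the carbon between those oxygens.

Which bonds change between the labelled atoms? C8-O6 forms, and this new bond closes a ring through C8, N4, N5, C1 and O6. C1-O6 drops to a single bond, and N5-C1 rises to a double bond. C8-N4, a triple bond in the reactant, is a double bond in the product written with localised bonds. The product carries no formal charges.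

Every barrier is taken from the reactant at its lowest located minimum; the barriers told here are electronic energies, all at B3LYP-D3(BJ)/def2-SVP; nothing was optimised in a solvent model: the gas-phase geometries are kept, and the energy in such a model is computed on them as they are.

For this step a barrier of 7.3 kcal/mol in the gas phase stands beside one of 8.4 kcal/mol in a conductor-like polarizable continuum model of toluene: a change of +1.1 kcal/mol.

Looking at all 134 counted steps of this class, a median shift of +0.8 kcal/mol is found, and a span of +0.3 kcal/mol to +1.0 kcal/mol for eight of ten; this step belongs to those counted and lies above that span.

Turning to a further step of this class, the class's rule gives that step's barrier in the conductor-like model of toluene as the one in the gas phase plus 0.8 kcal/mol, plus or minus 0.5 kcal/mol, the span's greatest distance from the median; such a margin leaves the continuum model's own error aside; at 0.5 kcal/mol the margin is over half of the median's 0.8 kcal/mol: the rule says which way the barrier shifts rather than how far.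

For the step at hand, 7.3 kcal/mol plus 0.8 kcal/mol gives 8.1 kcal/mol, beside 8.4 kcal/mol computed in the conductor-like model of toluene, a distance of 0.3 kcal/mol, inside the margin; with nothing added the gap would be 1.1 kcal/mol; a step past the span's end nearer the median may still be inside the margin, which goes by the longer side.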